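Which bonds change when this nitrile ylide meets this alkyne, and how high is the barrier?

Look at the step as drawn, and at the groups on its reacting atoms: `Fc1ccc([C:1]#[N+:2][CH2-:9])cc1.C[C:6]#[C:8]c1ccoc1>>C[C:6]1=[C:8](c2ccoc2)[C:1](c2ccc(F)cc2)=[N:2][CH2:9]1`.

As drawn, from left to right, this step is a 1,3-dipolar cycloaddition of a nitrile ylide to an alkyne.

One molecule, `[CH2-:9][N+:2]#[C:1]c1ccc(F)cc1`, holds a chain of three atoms: C1, N2 and C9. C1 carries a benzene ring with a fluorine atom para to it, and a triple bond as drawn joins it to N2. N2 bears the formal positive charge. C9 is a methylene end with two hydrogens and the formal negative charge, and N2 is its one neighbour apart from those hydrogens.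

The other molecule, `C[C:6]#[C:8]c1ccoc1`, is an alkyne whose triple bond runs between C6 and C8. C6 carries a methyl group. C8 carries a furan ring, a ring of five atoms with one oxygen, joined through a carbon that is one atom removed from that oxygen.

Now join the ends of the chain to the ends of the alkyne. The new bond C1-C8 links the carbon with the fluorinated benzene ring to the carbon with the furan ring, so these two rings end up on neighbouring atoms. The new bond C9-C6 links the methylene end to the carbon with the methyl group. C8-C6, a triple bond in the alkyne, is drawn as a double bond in the product, `CC1=C(c2ccoc2)C(c2ccc(F)cc2)=NC1`.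

What is new in that product is an uncharged ring of five atoms: C1, C8, C6, C9 and N2. Within it, C1 bears a double bond to N2, and C9 keeps its two hydrogens between N2 and C6.

Electronic energies in the gas phase, barriers from the separated molecules; both levels on geometries from B3LYP-D3(BJ)/def2-SVP.

The barrier of this step: 11.1 kcal/mol at M06-2X/def2-TZVP; 10.1 kcal/mol at ωB97M-V/def2-TZVP; the move, -1.0 kcal/mol.

Among the 50 steps of its class computed alike the median move is -0.3 kcal/mol; between -0.8 kcal/mol and +0.2 kcal/mol lie eight of ten: this step lies under the lower end of that span.

The class's median move, -0.3 kcal/mol, is small: what counts on a next step of this class computed alike is the allowance: the barrier at M06-2X/def2-TZVP with the median added came within 0.5 kcal/mol of the barrier at ωB97M-V/def2-TZVP in eight of ten or more of these steps.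

On this step itself 11.1 kcal/mol with the median added gives 10.8 kcal/mol, 0.7 kcal/mol from the 10.1 kcal/mol at ωB97M-V/def2-TZVP: outside that allowance; taken as it is, the barrier at M06-2X/def2-TZVP misses that at ωB97M-V/def2-TZVP by 1.0 kcal/mol; this step is itself among the 50 steps counted.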